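We begin at the reactant end of the path, with two molecules on the whiteboard and every bond as drawn. On the left we write `C/[N+:6]([O-:8])=[CH:7]/C#N`. N6 holds a methyl group, O8 by a single bond and C7 by a double bond, and C7 carries a hydrogen and the cyano group. Next to it we write `C[C:3](C)=[N:1]C1CC1`. C3 carries two methyl groups and is double-bonded to N1, and N1 carries the cyclopropyl group. The step as a whole is `C/[N+:6]([O-:8])=[CH:7]/C#N.C[C:3](C)=[N:1]C1CC1>>C[N:6]1[O:8][N:1](C2CC2)[C:3](C)(C)[C@@H:7]1C#N`, and its product, `C[N:6]1[O:8][N:1](C2CC2)[C:3](C)(C)[C@@H:7]1C#N`, holds a ring of five atoms: N6, O8, N1, C3 and C7.

The step drawn here, read from left to right, is a 1,3-dipolar cycloaddition of a nitrone to an imine. This way round is one of two ways in which these two partners could add; calculation alone does not settle which way such partners take in an experiment.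

We read each changing bond by its length and its bond order, and the charges are IAO charges and the bond orders are of Wiberg's kind, in the IAO basis. Now we go through the drawing bond by bond. Two bonds form, C7-C3 and O8-N1. C7-N6 drops to a single bond, and C3-N1 drops to a single bond. So C3 ends up joined to C7, to N1 and to its two methyl groups, and O8 ends up joined to N6 and N1. The methyl group stays on N6, the cyano group on C7 and the cyclopropyl group on N1. The path we follow runs through the exo transition state.

To walk along this path we need energies as well. Unless something else is named, an energy here is an electronic energy at B3LYP-D3(BJ)/def2-SVP in the gas phase and a barrier is counted from the complex of the two partners.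

Our eyes go to the pair C7 and C3, and to the pair O8 and N1. The point at 3% of the stretch of the path in which the bonds change has an electronic energy at B3LYP-D3(BJ)/def2-SVP in the gas phase of 15.3 kcal/mol above the complex of the two partners, with 2.60 Å for C7-C3 (bond order 0.06), 2.42 Å for O8-N1 (0.05).

Where does the transition state lie in that stretch? 51% of the stretch of the path in which the bonds change lies before the transition state.

How far have the two forming bonds come there? Early or late is judged here by the bond orders: on average the two forming bonds have come 51% of their way at the transition state (early under 40%, late over 60%), which makes it central; the place on the way, in per cent of the stretch, is a second measure.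

How high is that transition state? The calculation finds a 33.6 kcal/mol barrier at B3LYP-D3(BJ)/def2-SVP in the gas phase, in electronic energy, above the complex of the two partners. Beside it stands a 35.5 kcal/mol barrier at ωB97M-V/def2-TZVP//B3LYP-D3(BJ)/def2-SVP in the gas phase, in electronic energy, above the complex of the two partners. The path has a single stage.

Then we go on along the path, past the transition state, and read C7-C3 and O8-N1 again. The point at 99% of the stretch of the path in which the bonds change has an electronic energy at B3LYP-D3(BJ)/def2-SVP in the gas phase of 24.5 kcal/mol above the complex of the two partners, with 1.58 Å for C7-C3 (bond order 0.90), 1.56 Å for O8-N1 (0.84).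

The point at 99% of that stretch is not the path's end: its energy stands 5.9 kcal/mol above the minimum at the product end of the path. The step as a whole comes out with an 18.6 kcal/mol reaction energy at B3LYP-D3(BJ)/def2-SVP in the gas phase, in electronic energy, between the minima at the two ends of the path. With the geometries unchanged, a better level, ωB97M-V/def2-TZVP, gives this step a reaction energy of +8.3 kcal/mol.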